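`[F:8][C:7][F:6].CC[C:2]#[C:9]c1c(F)c(F)c(F)c(F)c1F>>CC[C:2]1=[C:9](c2c(F)c(F)c(F)c(F)c2F)[C:7]1([F:8])[F:6]`

`F[C:7][F:8].CC[C:2]#[C:9]C1OCCO1>>CC[C:2]1=[C:9](C2OCCO2)[C:7]1(F)[F:8]`

One class holds both reactions shown: taken from left to right as drawn, either one is an addition of a singlet carbene to an alkyne (a cyclopropene forms).

The single change between the two structures is the group on C9: a pentafluorophenyl group in the pentafluorophenyl member, a 1,3-dioxolan-2-yl group in the 1,3-dioxolan-2-yl member. The pentafluorophenyl group is a six-membered carbon ring with five fluorine atoms. The 1,3-dioxolan-2-yl group is a five-membered ring of three carbon and two oxygen atoms, attached through the carbon that lies between the oxygen atoms. On the left-hand side of each reaction stand two separate molecules. One is the carbene, whose carbon C7 bears two fluorine atoms and no other atom. The other is an alkyne whose triple bond C2-C9 carries an ethyl group on C2 and the varied group on C9. The right-hand side of each reaction holds one molecule, a cyclopropene with a three-membered carbon ring. Its ring atoms are C2, C9 and C7. Two bonds form, C7-C2 and C7-C9, and none breaks. C2-C9 is a triple bond on the left-hand side and a double bond on the right-hand side. The varied group sits directly on C9, an atom whose bonds change: on an alkyne carbon on the left-hand side, on a ring carbon of the double bond on the right-hand side.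

The level B3LYP-D3(BJ)/def2-SVP and the gas phase are common to the four reaction energies; right-hand side less left-hand side, taken between the separate, relaxed molecules of the two sides: that is either member's reaction energy; a difference of 1.0 kcal/mol or less is too close to call; above that, the lower reaction energy is the more negative or less positive one; the structures of reactants and products were optimised once, at B3LYP-D3(BJ)/def2-SVP, and their harmonic frequencies come from that level too; each free energy is that of ideal gases at 1 atm and 298.15 K; where two molecules become one, the free motion of two is traded for vibration in one, and the entropy so lost puts the reaction energy in free energy above the electronic one.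

For the reaction energy in electronic energy the calculation returns -57.5 kcal/mol for the pentafluorophenyl member and -59.4 kcal/mol for the 1,3-dioxolan-2-yl member, so that the 1,3-dioxolan-2-yl member lies 1.9 kcal/mol lower.

In free energy the pentafluorophenyl member shows a reaction energy of -40.4 kcal/mol, the 1,3-dioxolan-2-yl member one of -41.4 kcal/mol: a difference of 1.0 kcal/mol, too close to call.

On paper, the 1,3-dioxolan-2-yl member's reaction forwards and the pentafluorophenyl member's backwards add up to an exchange, whose energy is the 1,3-dioxolan-2-yl member's reaction energy less the pentafluorophenyl member's.

As the kind of energy changes, the pentafluorophenyl member's reaction energy shifts by +17.1 kcal/mol, the 1,3-dioxolan-2-yl member's by +18.0 kcal/mol; the difference was -1.9 kcal/mol and becomes -1.0 kcal/mol: a change of 0.9 kcal/mol.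

For 249 counted pairs from 147 reactions of the class, signs aside, the median is 15.8 kcal/mol for a reaction energy's shift and 0.4 kcal/mol for a difference's change, and 0.8 kcal/mol bounds the change in eight pairs out of ten; a lower member can be named in electronic energy in 101 pairs: in free energy the same member is lower in 63, the other in none, and the call is too close in 38; this pair is one of the pairs counted for the class.

In the case of one more pair from this class, take the difference as it stands in electronic energy and use that value in free energy: eight pairs out of ten stay within 0.8 kcal/mol; of the 101 ranked pairs the ranking survives in 63; single reaction energies are shifted at least twice as much, 15.8 kcal/mol against 0.4 kcal/mol in the median; the counts compare one setting with the other and give no verdict on the harmonic treatment.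

This pair: a change of 0.9 kcal/mol in the difference, outside the 0.8 kcal/mol that covers eight pairs in ten; the 1,3-dioxolan-2-yl member lies lower in electronic energy, while in free energy no lower member can be named.

How often such an estimate holds was counted on some computed cases of the class; for further cases it may hold less often.

The electronic reaction energies are better taken from ωB97M-V/def2-TZVP, which on the same geometries gives -51.2 kcal/mol for the pentafluorophenyl member and -52.6 kcal/mol for the 1,3-dioxolan-2-yl member.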